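`Cl[C:5]1=[CH:7][CH:1]=[CH:4]CC1.O=C[CH:3]=[CH2:9]>>O=C[C@H:3]1[C@@:5]2(Cl)CC[C@H:4]([CH:1]=[CH:7]2)[CH2:9]1`

`Cl[C:5]1=[CH:7][CH:1]=[CH:4]CC1.NC(=O)[CH:3]=[CH2:9]>>NC(=O)[C@@H:3]1[C@:5]2(Cl)CC[C@@H:4]([CH:1]=[CH:7]2)[CH2:9]1`

The two reactions shown share their class: either one, taken from left to right as drawn, is a Diels-Alder reaction.

The formyl member and the carbamoyl member differ in one group, the one on C3: the carbon of that carbonyl group carries a hydrogen in the formyl member and an amino group in the carbamoyl member. On the left-hand side of each reaction stand two separate molecules. One is a six-membered carbon ring with double bonds C5-C7 and C1-C4, a chlorine on C5 and two methylene carbons linking C4 to C5. The other is an alkene, C3-C9, with C9 as its methylene end and the varied group on C3. The right-hand side of each reaction is a single bridged bicyclic molecule. In both reactions it has two bonds that the left-hand side lacks, C5-C3 and C4-C9. C5-C7, C1-C4 and C3-C9 each drop to a single bond, and C7-C1 rises to a double bond. The varied group sits directly on C3 on both sides, an atom whose bonds change: on the left, C3 is one end of the alkene; on the right, it is a ring carbon bonded to C9 and to C5, the carbon with the chlorine.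

What is compared throughout is the electronic reaction energy in the gas phase; for both members the reaction energy is taken between the separate, relaxed molecules of the two sides, right-hand side less left-hand side; the same structures, those optimised at B3LYP-D3(BJ)/def2-SVP, are used at both levels; lower means more negative or less positive, and a lower member is named only where the two differ by more than 1.0 kcal/mol.

The reaction energies at M06-2X/def2-TZVP are -33.9 kcal/mol (the formyl member) and -36.9 kcal/mol (the carbamoyl member): a difference of 3.0 kcal/mol, and the carbamoyl member lies lower.

At ωB97M-V/def2-TZVP the formyl member shows a reaction energy of -37.1 kcal/mol, the carbamoyl member one of -40.1 kcal/mol: the carbamoyl member is lower in reaction energy by 3.0 kcal/mol.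

On paper, the carbamoyl member's reaction forwards and the formyl member's backwards add up to an exchange, whose energy is the carbamoyl member's reaction energy less the formyl member's.

As the level changes, the formyl member's reaction energy shifts by -3.2 kcal/mol, the carbamoyl member's by -3.2 kcal/mol; the difference is -3.0 kcal/mol both times: unchanged to the tenth.

In this class, where 3,579 pairs of 3,823 reactions are counted, a reaction energy shifts by 2.6 kcal/mol in the median, a difference by 0.2 kcal/mol (sizes only); eight in ten differences change by 0.4 kcal/mol at most; for the 2,149 pairs that can be ranked at M06-2X/def2-TZVP, the ranking at ωB97M-V/def2-TZVP is the same in 2,058, reversed in none and too close to call in 91; that count includes this pair.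

If the pair is a new one of this class, take the difference at ωB97M-V/def2-TZVP to be its value at M06-2X/def2-TZVP: within 0.4 kcal/mol of that value eight times out of ten; in 2,058 of the 2,149 ranked pairs the lower member stays the same; one reaction energy alone shifts by 2.6 kcal/mol in the median, at least double the 0.2 kcal/mol of a difference; what is measured is the change of level, not the error of either level.

In this pair the difference is the same to the tenth at both settings, within the rule's 0.4 kcal/mol; at M06-2X/def2-TZVP as at ωB97M-V/def2-TZVP, the lower reaction energy belongs to the carbamoyl member.

How often such an estimate holds was counted on some computed cases of the class; for further cases it may hold less often.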